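`C[Si](C)(C)Cc1cn[c:7]([N:9]=[N+:3]=[N-:4])[n:8]c1`

Read from the drawing, the groups at the reacting atoms are an azide chain on C7 of a pyrimidine ring and the ring nitrogen N8 next to C7: `C[Si](C)(C)Cc1cn[c:7]([N:9]=[N+:3]=[N-:4])[n:8]c1>>C[Si](C)(C)Cc1cn[c:7]2[n:9][n:3][n:4][n:8]2c1`. As drawn, from left to right, this step is an azide-tetrazole ring closure. In the reactant, C7 stands between N8 and a second ring nitrogen and carries the chain through N9, which is joined in turn to N3 and then to the terminal N4. Formal charges are drawn on the chain, positive on N3 and negative on N4. The ring carbon opposite C7 carries a methylene group bonded to a silicon atom with three methyl groups. In the product, the new bond N8-N4 forms and closes a five-membered ring of C7, N9, N3, N4 and N8. This ring shares C7 and N8 with the six-membered ring, giving a fused bicycle with no formal charge drawn on any atom. N8 has two neighbours in the reactant and three in the product. C7-N9 gains double-bond character. A solvent model enters by single points alone, on the geometries optimised in the gas phase; one level serves throughout, B3LYP-D3(BJ)/def2-SVP, and the energies are electronic; each barrier stands above the reactant at its lowest located minimum. This step's barrier is 24.6 kcal/mol in the gas phase and 23.5 kcal/mol in a conductor-like polarizable continuum model of toluene, a shift of -1.1 kcal/mol with the change of medium. Taking the 414 counted steps of the class together, the median shift of the barrier is -0.6 kcal/mol; eight of ten lie between -0.9 kcal/mol and -0.2 kcal/mol; this step, itself counted, lies below that span. Turning to a further step of this class, to get the barrier in the conductor-like model of toluene, take 0.6 kcal/mol off the one in the gas phase, plus or minus 0.4 kcal/mol (so far does the span reach from its median); the margin speaks of the shift alone and leaves open whether the continuum model is right; with 0.4 kcal/mol of margin on 0.6 kcal/mol, eight cases of ten share the sign of the shift, while its size runs from -0.9 kcal/mol to -0.2 kcal/mol. On the present step 24.6 kcal/mol less 0.6 kcal/mol comes out at 24.0 kcal/mol; in the conductor-like model of toluene the calculation finds 23.5 kcal/mol; the gap, 0.5 kcal/mol, lies outside the margin; had nothing been taken off, 1.1 kcal/mol would lie between the two.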